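The rings of case A, `[c:2]1(-[c:8]2[cH:1]cnc3n(c(CC)[n:4][c:6]23)[C@H](C2CC2)CC)[cH:5]cc(Cl)n[c:3]1C`, are a pyridine bearing chlorine and a fused pair of five- and six-membered rings, and the single bond C8-C2 joins the pyridine to the six-membered member of that pair. An ethyl group and a nitrogen substituent carrying a cyclopropyl ring lie on the five-membered ring, away from the bond. Next to the axis of case A, C3 bears a methyl group, C5 bears a hydrogen, C6 belongs to a fused ring and C1 bears a hydrogen. The origin of both geometries and energies is OrbMol v2, a neural network potential.

Case B, `[c:12]12[c:11]([cH:10]c(n1ncnc2N)[C@H]1[C@H](O)[C@@H]([C@@H](CO)O1)O)-[c:16]1[cH:14]ccc[c:13]1[CH3:9]`, joins a benzene ring through C16-C11 to the five-membered ring of a fused pair; that ring also carries a sugar, and the six-membered ring of the pair holds an amino group. Around C16-C11 of case B, C14 bears a hydrogen, C13 bears a methyl group, C10 bears a hydrogen and C12 belongs to a fused ring.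

Case C, `C1C(C1)Nc1c2ncn[n:24]2[c:20](-[c:21]2[c:19]([CH3:17])cc(c[cH:18]2)NC(=O)Nc2n(nc(C(C)(C)C)c2)-c2cc([N+](=O)[O-])ccc2)[cH:23]n1`, joins a benzene ring through C21-C20 to the six-membered ring of a fused pair. That ring carries a cyclopropylamino group, and the benzene ring continues through a urea link to a pyrazole bearing a tert-butyl group and a nitrophenyl group. Next to the axis of case C, N24 belongs to a fused ring, C23 bears a hydrogen, C19 bears a methyl group and C18 bears a hydrogen.

In each the step is the passage of two joined aromatic rings through a common plane. Each case pairs the edges of its rings in its own way. Going through the plane brings C6 of case A past C5 and C1 past C3. In the first minimum the twist of one ring against the other of case A is about 50°, at the saddle point 0°, in the second minimum about 50°. At the saddle point C13 of case B faces C10 and C14 faces C12. The angle between the two ring planes of case B moves from about 70° through 19° at the transition state to about 70°. Going through the plane brings C19 of case C past C23 and C18 past N24. The twist about C21-C20 of case C goes from about 65° in the first minimum to 0° at the saddle point and to about 60° in the second minimum. The potential mimics ωB97M-V with def2-TZVPD.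

Atom N4 is a ring nitrogen bonded to C6. Where C6 of case A passes C5, N4···H5 closes to 2.04 Å in the transition structure. H9 belongs to the methyl group on C13, and H10 sits on C10. On the edge where C13 of case B faces C10, the closest contact at the transition state is H9···H10 at 2.01 Å. H17 belongs to the methyl group on C19, and H23 sits on C23. Where C19 of case C passes C23, the nearest approach is H17···H23 at 1.93 Å. Case B alone has its axis on a five-membered ring; cases A and C have it on six-membered rings.

How, then, do the barriers of these molecules rank? The measure is gas-phase electronic energy, from the starting minimum. The profiles give a barrier of 5.4 kcal/mol for case A and a barrier of 11.8 kcal/mol for case C. They also give a climb of 17.7 kcal/mol to the saddle point for case B. Each barrier comes from one starting conformer only. End minus start of case A comes to 0.0 kcal/mol, and the two count as level. Ranked by rising barrier: case A, case C, case B. The end minus the start of case B is 0.2 kcal/mol, too little to call one the lower. The molecules differ in more than the groups next to the axis. The second minimum of case C sits 3.1 kcal/mol above the first. One transition state was found per molecule, and more may exist.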